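Let us begin at the reactant end of the path, with the two molecules exactly as drawn. Here is the reaction, with labels on the reacting atoms: `[BH3-:3][NH3+:7].C/[N:8]=[CH:5]/c1cccc(C#N)c1>>[BH2:3][NH2:7].C[NH:8][CH2:5]c1cccc(C#N)c1`. As drawn, from left to right, this step is a transfer of two hydrogens from an amine borane to an imine.

Take the left-hand molecule, `[BH3-:3][NH3+:7]`. Boron B3 and nitrogen N7 are bonded to each other, and each carries three hydrogens. As drawn, B3 has a formal negative charge and N7 a formal positive one. Two of those hydrogens are named here for the atoms they start on: H3 sits on B3 and H7 sits on N7. Now the partner, `C/[N:8]=[CH:5]/c1cccc(C#N)c1`. N8 carries a methyl group and is double-bonded to C5, and C5 carries a ring with a cyano group on it.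

What do you read off when you look across to the right-hand side? H7 ends up on N8 and H3 ends up on C5, so two bonds form, H7-N8 and H3-C5, and two break, H7-N7 and B3-H3. C5-N8 drops to a single bond. B3 and N7 stay bonded to each other, in a molecule with no formal charges. Put another way, the amine borane gives up one hydrogen from each of its two central atoms, and the imine takes one on each end of its carbon-nitrogen double bond. The methyl group, the ring and the cyano group stand outside the list of changing bonds.

That leaves four bonds to hydrogen to watch, and three open questions. Where on the path does the transition state lie? How high is the barrier? And do these bonds change together or one after the other?

A word on the numbers: what follows is electronic energy at B3LYP-D3(BJ)/def2-SVP in the gas phase wherever nothing else is named, with each barrier counted from the complex of the two partners. For the bonds, by bond order is meant the Wiberg bond order in the IAO basis, by charge the IAO charge.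

Now put your eye on the two hydrogens H7 and H3 and on the atoms to either side of each. 6% into the stretch of the path in which the bonds change, the electronic energy at B3LYP-D3(BJ)/def2-SVP in the gas phase stands at 8.2 kcal/mol above the complex of the two partners; H7-N8 is 1.70 Å long (bond order 0.13), H3-C5 is 2.09 Å long (0.05), H7-N7 is 1.05 Å long (0.77), B3-H3 is 1.23 Å long (0.92). Keep those four lengths and bond orders in mind, because you will want them again.

Where, then, does the transition state lie? The transition state lies at 44% of the stretch of the path in which the bonds change. And how does that place read in terms of the bonds themselves? Judged by how far the bond changes have come, the transition state is early.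

How high is it? In the calculation, the saddle point of the path carries a barrier in electronic energy above the complex of the two partners at B3LYP-D3(BJ)/def2-SVP in the gas phase that comes to 18.4 kcal/mol. Next to it stands a barrier in electronic energy above the complex of the two partners at ωB97M-V/def2-TZVP//B3LYP-D3(BJ)/def2-SVP in the gas phase that comes to 22.9 kcal/mol.

Now the third question. Do the bonds change together or one after the other? Along the path the bonds change in one stage. Take the pair of bonds at H7. H7-N8 reaches half of its change at 46% of the stretch of the path in which the bonds change, and H7-N7 reaches half of its change at 46% of that stretch. Now take the pair at H3. B3-H3 reaches half of its change at 52% of that stretch, and H3-C5 reaches half of its change at 54% of that stretch. Back to H7 at the saddle point itself: H7-N7 and H7-N8 are about equally far along at the transition state.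

Now stand at the transition state and set the four bonds beside the lengths and bond orders you kept in mind. 44% into the stretch of the path in which the bonds change, the electronic energy at B3LYP-D3(BJ)/def2-SVP in the gas phase stands at 18.4 kcal/mol above the complex of the two partners; H7-N8 is 1.29 Å long (bond order 0.45), H3-C5 is 1.61 Å long (0.28), H7-N7 is 1.29 Å long (0.46), B3-H3 is 1.34 Å long (0.63). At 44% of that stretch the path is not yet at its end: the energy there lies 37.5 kcal/mol above the minimum at the product end of the path. The calculation gives a -19.1 kcal/mol reaction energy in electronic energy between the minima at the two ends of the path at B3LYP-D3(BJ)/def2-SVP in the gas phase.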